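`CS[Si:6]C.C1CC1[SiH3:1]`

The bonds I have to deal with are Si6-Si1, Si6-H1 and Si1-H1, in this reaction as drawn: `CS[Si:6]C.C1CC1[SiH3:1]>>CS[Si@@H:6](C)[SiH2:1]C1CC1`. Si6-Si1 forms. Si6-H1 forms. Si1-H1 breaks. As drawn, from left to right, this step is an insertion of a silylene into the Si-H bond of a hydrosilane. The silylene in this step bears a group bonded through sulfur on its silicon.

I read the two partners. Si6 carries a methyl group and a sulfur atom, and that sulfur bears a methyl group of its own. So Si6 starts with two neighbours. Si1 carries a three-membered carbon ring and three hydrogens, and H1 is one of them. In the product Si6 has four neighbours: the methyl carbon, the sulfur, Si1 and the former H1. Si1 keeps the ring and two hydrogens. H1 has moved from one silicon to the other.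

My questions are plain. How high is the saddle point between these two ends? From which zero do I count it? Does the number move when I change the method on the same structures? Does it move in a solvent continuum? Where does the step end up?

I need a convention before I name any energy: the setting, unless another is named: electronic energy, ωB97M-V/def2-TZVP//B3LYP-D3(BJ)/def2-SVP, the gas phase, with a barrier measured from the separated molecules. The step has to clear a barrier of 7.3 kcal/mol at ωB97M-V/def2-TZVP//B3LYP-D3(BJ)/def2-SVP in the gas phase, in electronic energy, above the separated molecules.

That count starts from the two molecules apart. The partners can also sit together as a complex, and that complex is the minimum at the reactant end of the path. I start the count there now. The same saddle point now carries a barrier of 11.1 kcal/mol at ωB97M-V/def2-TZVP//B3LYP-D3(BJ)/def2-SVP in the gas phase, in electronic energy, above the complex of the two partners.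

How far apart do the two zeros lie? Counted from the complex of the two partners the barrier in electronic energy at B3LYP-D3(BJ)/def2-SVP in the gas phase is 6.3 kcal/mol higher than counted from the separated molecules. Keep basis-set superposition in mind: with a double-zeta basis, partners that sit close use each other's basis functions, so the complex and the saddle point both come out a few kcal/mol too low relative to the separated molecules.

I leave the zero and turn to the method. I keep the structures and swap the energy calculation. Keeping the structures of the saddle point and of the minima on both sides as B3LYP-D3(BJ)/def2-SVP gave them, the barrier in electronic energy above the separated molecules in the gas phase is 7.5 kcal/mol at B3LYP-D3(BJ)/def2-SVP, 8.2 kcal/mol at M06-2X/6-311+G(d,p), 8.5 kcal/mol at M06-2X/6-31G(d), 7.2 kcal/mol at M06-2X/def2-TZVP and 7.3 kcal/mol at ωB97M-V/def2-TZVP. Now I take the shifts one by one. With B3LYP-D3(BJ)/def2-SVP as the reference, M06-2X/6-311+G(d,p)//B3LYP-D3(BJ)/def2-SVP moves the barrier, counted from the separated molecules, by no more than 0.7 kcal/mol, in electronic energy in the gas phase: the two values count as about the same. I move on to the second shift. With B3LYP-D3(BJ)/def2-SVP as the reference, M06-2X/6-31G(d)//B3LYP-D3(BJ)/def2-SVP moves the barrier, counted from the separated molecules, by no more than 1.0 kcal/mol, in electronic energy in the gas phase: the two values count as about the same. And the third. With B3LYP-D3(BJ)/def2-SVP as the reference, M06-2X/def2-TZVP//B3LYP-D3(BJ)/def2-SVP moves the barrier, counted from the separated molecules, by no more than 0.3 kcal/mol, in electronic energy in the gas phase: the two values count as about the same.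

Last comes the medium. I have two solvents, each in two continuum models. The barrier, counted from the separated molecules, moves by 0.2 kcal/mol on the way from the gas phase into a conductor-like polarizable continuum model of acetonitrile, at B3LYP-D3(BJ)/def2-SVP, in electronic energy: the two values count as about the same. I stay with that solvent and change the model. The barrier, counted from the separated molecules, moves by 0.3 kcal/mol on the way from the gas phase into the SMD (solvation model based on density) continuum model of acetonitrile, at B3LYP-D3(BJ)/def2-SVP, in electronic energy: the two values count as about the same. Now the second solvent. The barrier, counted from the separated molecules, moves by 0.1 kcal/mol on the way from the gas phase into a conductor-like polarizable continuum model of toluene, at B3LYP-D3(BJ)/def2-SVP, in electronic energy: the two values count as about the same. And its other model. The barrier, counted from the separated molecules, moves by 0.7 kcal/mol on the way from the gas phase into the SMD (solvation model based on density) continuum model of toluene, at B3LYP-D3(BJ)/def2-SVP, in electronic energy: the two values count as about the same.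

Where does the step lead? The far end of the path is `CS[Si@@H](C)[SiH2]C1CC1`. The step reaches a -32.5 kcal/mol reaction energy at B3LYP-D3(BJ)/def2-SVP in the gas phase, in electronic energy, between the minima at the two ends of the path. The step ends on a -33.3 kcal/mol reaction energy at ωB97M-V/def2-TZVP//B3LYP-D3(BJ)/def2-SVP in the gas phase, in electronic energy, between the minima at the two ends of the path.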